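`N#Cc1ccc([C@H:4]2[CH:1]=[CH:2][S:7]2)cc1>>N#Cc1ccc(/[CH:4]=[CH:1]/[CH:2]=[S:7])cc1`

`Fc1ccc([C@H:4]2[CH:1]=[CH:2][S:7]2)cc1>>Fc1ccc(/[CH:4]=[CH:1]/[CH:2]=[S:7])cc1`

The two reactions drawn here belong to one class: read from left to right, each is a four-electron ring opening of a 2H-thiete.

The 4-cyanophenyl member and the 4-fluorophenyl member differ at one spot: the para substituent on the benzene ring, a cyano group in the first and a fluorine atom in the second. Each starting material is a four-membered ring of three carbons and one sulfur, with one carbon-carbon double bond in the ring. Going round the ring, S7 is bonded to C2, C2 is double-bonded to C1, C1 is bonded to C4, and C4 closes back onto S7. C4 carries one hydrogen and the aryl group. In both members, S7-C4 breaks and the ring opens. C1-C4 rises to a double bond, C2-C1 drops to a single bond, and S7-C2 rises to a double bond. The aryl ring is attached directly to C4, an atom that loses its bond to sulfur. The changed group stands further off, on the ring carbon across from the one attached to C4, and none of the bonds named above touches it. Each product is an open chain: the aryl group on C4, a trans double bond between C4 and C1, and S7 double-bonded to C2 at the chain end.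

The two barriers have the same kind of zero: the reactant at its lowest located minimum; no lower barrier is named where the two lie within 1.0 kcal/mol; all barriers here come from one level, B3LYP-D3(BJ)/def2-SVP, in the gas phase; no structure is optimised anew for the other kind of energy: geometries and harmonic frequencies are those of B3LYP-D3(BJ)/def2-SVP; the zero-point-corrected energy is the electronic energy plus the zero-point energy of the harmonic vibrations.

In electronic energy the calculation gives 15.8 kcal/mol for the 4-cyanophenyl member and 14.0 kcal/mol for the 4-fluorophenyl member; the 4-fluorophenyl member's is the lower by 1.8 kcal/mol.

In the zero-point-corrected energy the barrier is 15.0 kcal/mol for the 4-cyanophenyl member and 13.2 kcal/mol for the 4-fluorophenyl member; between the two lies a gap of 1.8 kcal/mol, the 4-fluorophenyl member being the lower.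

With the change of the kind of energy the 4-cyanophenyl member's barrier moves by -0.8 kcal/mol and the 4-fluorophenyl member's by -0.8 kcal/mol: taken as the 4-fluorophenyl member's barrier less the 4-cyanophenyl member's, the gap is -1.8 kcal/mol before the change and after, the same to the tenth.

With 114 pairs of 91 reactions of this class counted, a barrier's move has a median size of 1.1 kcal/mol, a gap's move one of 0.1 kcal/mol, and eight of ten gaps move by no more than 0.4 kcal/mol; of the 72 pairs whose gap is called in electronic energy, the order in the zero-point-corrected energy is the same in 71, the reverse in none and too close to call in 1; this pair is one of those counted.

Should a further pair of this class come up, take the gap in electronic energy as the estimate of the gap in the zero-point-corrected energy, usually to within 0.4 kcal/mol; a barrier by itself moves by 1.1 kcal/mol in the median, at least twice as far as a gap (0.1 kcal/mol); how true the harmonic treatment is lies outside these numbers.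

For this pair the gap's move is 0.0 kcal/mol: within the 0.4 kcal/mol that covers eight cases of ten; the 4-fluorophenyl member has the lower barrier in electronic energy and in the zero-point-corrected energy alike: the order holds.

How often such an estimate holds was counted on some computed cases of the class; for further cases it may hold less often.

Outside that comparison, on the same geometries, the more reliable ωB97M-V/def2-TZVP gives electronic barriers of 23.6 kcal/mol for the 4-cyanophenyl member and 21.6 kcal/mol for the 4-fluorophenyl member.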